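In `Clc1cccc[c:9]1[CH-:6][O:1][CH2:8][CH:4]=[CH2:2]>>Clc1cccc[c:9]1[C@@H:6]([CH2:2][CH:4]=[CH2:8])[O-:1]`, C6 carries the formal negative charge. It bears one hydrogen, the oxygen O1 and a benzene ring through C9, and that ring has a chlorine on the carbon next to C9. O1 links C6 to the methylene carbon C8. C8 is joined to C4, and C2-C4 is a double bond that ends in the methylene carbon C2.

Comparing the two sides, C2-C6 forms and C8-O1 breaks. C2-C4 drops to a single bond, C4-C8 rises to a double bond, and the formal negative charge ends up on O1.

As drawn, from left to right, this step is a [2,3]-Wittig rearrangement.

How high is the saddle point on the way, and does the answer depend on the kind of energy quoted? Here the level is ωB97M-V/def2-TZVP//B3LYP-D3(BJ)/def2-SVP in the gas phase, energies are told in electronic energy and a barrier is measured from the reactant at its lowest located minimum, save where something else is named. The bare electronic energy comes first, and the calculation finds a barrier that comes to 12.5 kcal/mol above the reactant at its lowest located minimum, in electronic energy at ωB97M-V/def2-TZVP//B3LYP-D3(BJ)/def2-SVP in the gas phase.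

What do the vibrations do to this number? Zero-point energy brings a barrier that comes to 11.5 kcal/mol above the reactant at its lowest located minimum, in electronic energy with zero-point energy at ωB97M-V/def2-TZVP//B3LYP-D3(BJ)/def2-SVP in the gas phase. The next kind of energy gives a barrier that comes to 11.3 kcal/mol above the reactant at its lowest located minimum, in enthalpy at ωB97M-V/def2-TZVP//B3LYP-D3(BJ)/def2-SVP in the gas phase.

Where does the free energy place the saddle point? The harmonic treatment has a barrier that comes to 12.1 kcal/mol above the reactant at its lowest located minimum, in free energy (harmonic, 1 atm) at ωB97M-V/def2-TZVP//B3LYP-D3(BJ)/def2-SVP in the gas phase.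

Does the handling of soft vibrations matter? The treatment of low modes after Grimme places the entropy of each vibration between that of a harmonic oscillator and that of a free rotor, closer to the rotor the softer the vibration, while zero-point energy and enthalpy stay harmonic. This treatment yields a barrier that comes to 11.9 kcal/mol above the reactant at its lowest located minimum, in free energy (low modes after Grimme, 1 atm) at ωB97M-V/def2-TZVP//B3LYP-D3(BJ)/def2-SVP in the gas phase.

And the standard state? The harmonic treatment now comes to a barrier that comes to 12.1 kcal/mol above the reactant at its lowest located minimum, in free energy (harmonic, 1 M) at ωB97M-V/def2-TZVP//B3LYP-D3(BJ)/def2-SVP in the gas phase. The treatment after Grimme comes to a barrier that comes to 11.9 kcal/mol above the reactant at its lowest located minimum, in free energy (low modes after Grimme, 1 M) at ωB97M-V/def2-TZVP//B3LYP-D3(BJ)/def2-SVP in the gas phase.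

From where is the count made? One molecule rearranges here, and the path begins at a minimum of its own. Counted from that point, the saddle point stands at a barrier that comes to 10.2 kcal/mol above the minimum at the reactant end of the path, in electronic energy at ωB97M-V/def2-TZVP//B3LYP-D3(BJ)/def2-SVP in the gas phase.

Where does the step lead? The path has a reaction energy that comes to -22.6 kcal/mol between the minima at the two ends of the path, in electronic energy at ωB97M-V/def2-TZVP//B3LYP-D3(BJ)/def2-SVP in the gas phase. The step shows a reaction energy that comes to -19.0 kcal/mol between the minima at the two ends of the path, in electronic energy at B3LYP-D3(BJ)/def2-SVP in the gas phase.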